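Which bonds between named atoms have to be made and broken in `C=[C:5](/[CH:9]=[C:2](\N)NC)[CH2:4][NH2:6]>>[NH:6]=[CH2:4].C=[C:5]=[CH:9][CH:2](N)NC`? In this step, as in every member of its class, a carbon-hydrogen bond forms, a carbon-carbon bond breaks, a hydrogen-nitrogen bond breaks, a carbon-carbon single bond becomes a double bond, a carbon-nitrogen single bond becomes a double bond and a carbon-carbon double bond becomes a single bond; the members are steps that start from one molecule, all from two public data sets and recomputed here. Of a structure only the changing bonds, and which of them have an atom in common, decide on membership; 10 non-hydrogen atoms is the largest member's size.

What is the starting molecule? It is one open chain, a diene with a terminal methylene group on C5. C5 also carries C4, a methylene carbon bearing the amino nitrogen N6, and it is joined by a single bond to C9. C9 bears one hydrogen and stands in a double bond to C2. C2 carries two nitrogen groups, an amino group and a methylamino group, and has no hydrogen.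

Where does the new bond to hydrogen form? H6 is one of the two hydrogens on N6. N6-H6 breaks and C2-H6 forms, at the far end of the chain from N6. At the saddle point, H6, N6, C4, C5, C9 and C2 make up a ring of six atoms.

What becomes of the carbon chain? C4-C5 breaks, so the chain parts into two molecules. C4-N6 rises to a double bond, C5-C9 rises to a double bond, and C2-C9 drops to a single bond.

What is new in the products? One is the imine `[CH2:4]=[NH:6]`, with C4 and N6 as its two non-hydrogen atoms. The other is the allene `C=[C:5]=[CH:9][CH:2](N)NC`, in which C5 bears two double bonds and C2 carries the former H6 beside its two nitrogen groups.

Measured from the minimum at the reactant end of the path, the two barriers share one level, B3LYP-D3(BJ)/def2-SVP in the gas phase, which also gave geometries and harmonic frequencies; in this class one molecule passes through the saddle point. At absolute zero the vibrations still hold energy, the zero-point energy; its change up to the saddle point corrects the electronic barrier. With zero-point energy the barrier of this step reads 67.5 kcal/mol, in electronic energy 72.8 kcal/mol: they differ by the correction, -5.3 kcal/mol. Among 44 steps of this class the correction runs from -5.4 kcal/mol to -3.5 kcal/mol in four cases of five, with -4.6 kcal/mol as its median; the step told here lies inside that range. With 4.6 kcal/mol taken off, the electronic barrier met the barrier with zero-point energy within 1.1 kcal/mol in at least four of five counted steps; the same serves for a further step of the class. For this step the median correction gives 68.2 kcal/mol, the computed barrier 67.5 kcal/mol: a gap of 0.7 kcal/mol, inside the margin.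

How often such an estimate holds was counted on some computed cases of the class; for further cases it may hold less often.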